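`CC(=O)O[C:5]1=[CH:7][CH2:4]O[CH2:3]1`

Take H4-H3, H4-C4 and C3-H3 in this reaction, `CC(=O)O[C:5]1=[CH:7][CH2:4]O[CH2:3]1>>CC(=O)O[c:5]1[cH:7][cH:4]o[cH:3]1.[H][H]`: which of them has to be made, and which broken? As drawn, from left to right, this step is a loss of dihydrogen from a five-membered ring (a 1,4-elimination across the ring). H4-H3 is the new bond; H4-C4 and C3-H3 are gone. What are you looking at on the left? A single molecule: a five-membered ring of four carbons and one oxygen, with a double bond between C5 and C7 and an acetate ester group bound through its oxygen to C5. What sits at the two carbons that give up hydrogen? C4 and C3 each carry two hydrogens on the left and one on the right, and the ring oxygen stands between them. C3 is bonded to C5, the carbon with the ester group, and C4 to C7. And on the right? Two molecules: dihydrogen and a furan ring with the acetate ester on C5. Write that ring with alternating bonds, and C7-C5 drops to a single bond, while C4-C7 and C5-C3 each rise to a double bond.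

The class is one in which one molecule becomes two; energies, geometries and harmonic frequencies alike come from B3LYP-D3(BJ)/def2-SVP, gas phase; a reaction energy here is the product side's energy less the reactant side's, taken between the separate, relaxed molecules of the two sides. This step's reaction energy: 14.7 kcal/mol in electronic energy, 7.0 kcal/mol with zero-point energy; the correction is -7.7 kcal/mol. Zero-point energy is what vibrations hold even at absolute zero; two molecules made from one have fewer vibrations together than the one had. Across all classes, over 8,144 computed steps in which one molecule becomes two (none larger than 24 non-hydrogen atoms), the corrections have their median at -3.8 kcal/mol; -5.0 kcal/mol to -2.4 kcal/mol holds four in five; without a class to go by, the estimate is the electronic reaction energy less 3.8 kcal/mol, give or take 1.4 kcal/mol. Counting this class alone, 210 steps give a median correction of -7.7 kcal/mol, four in five between -8.9 kcal/mol and -7.6 kcal/mol; this step's own correction lies inside that range. With the class known, take 7.7 kcal/mol off a further step's electronic reaction energy to get the one with zero-point energy, with a margin of 1.2 kcal/mol, as far as that range reaches from the median; both margins are on the correction between the two kinds of energy, neither on the level's own error. Here the rule by the count of molecules yields 10.9 kcal/mol and the calculation 7.0 kcal/mol: a gap of 3.9 kcal/mol, outside that rule's margin of 1.4 kcal/mol. The class's rule on this step: 14.7 kcal/mol less 7.7 kcal/mol gives 7.0 kcal/mol, which is the computed value to the tenth; here the class's rule comes nearer.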